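`O=[N+]([O-])c1ccc([C:9]2=[CH:7][C@H:2]3[O:10][C:5](=O)[C@:6]2(C(F)(F)F)[CH:4]=[CH:8]3)cc1>>O=[C:5]=[O:10].O=[N+]([O-])c1ccc(-[c:9]2[c:6](C(F)(F)F)[cH:4][cH:8][cH:2][cH:7]2)cc1`

`O=[N+]([O-])c1ccc([C:9]2=[CH:7][C@H:2]3[O:10][C:5](=O)[C@:6]2(Cl)[CH:4]=[CH:8]3)cc1>>O=[C:5]=[O:10].O=[N+]([O-])c1ccc(-[c:9]2[c:6](Cl)[cH:4][cH:8][cH:2][cH:7]2)cc1`

As drawn, from left to right, either reaction is a retro-Diels-Alder loss of carbon dioxide from the bicyclic adduct of a 2-pyrone and an alkyne.

One change between the two: C6 carries a trifluoromethyl group in the trifluoromethyl member and a chlorine atom in the chloro member, and the rest of the drawing is identical. Worth noting for later: this group sits directly on a reacting atom, as C6 is one end of a bond that breaks.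

Each reactant is a bicycle with bridgeheads C2 and C6, linked by three two-atom bridges. O10 and C5 make up the lactone bridge, with C5 as the carbonyl carbon bonded to C6. C4 and C8 form a bridge with a double bond, and C7 and C9 form another. C9 bears a para-nitrophenyl group, so this aryl group stands on the atom next to C6.

Two bonds break in both members, C6-C5 and C2-O10, and no new bond forms between separate atoms. O10-C5 rises to a double bond, and C5 with its two oxygens leaves as carbon dioxide. The atoms C2, C7, C9, C6, C4 and C8 start as a ring with two double bonds and two bridgeheads, and they end as a benzene ring.

The other product of the trifluoromethyl member is a biaryl with the trifluoromethyl group on C6 and the nitrophenyl ring on neighbouring C9. The chloro member gives the matching biaryl with chlorine on C6.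

A barrier means, for both members, the height above the reactant at its lowest located minimum; each structure is optimised at B3LYP-D3(BJ)/def2-SVP, and the harmonic frequencies are computed on it at the same level; two barriers that lie 1.0 kcal/mol or less apart count as too close to call; the numbers compared are barriers at B3LYP-D3(BJ)/def2-SVP in the gas phase; for the free energies every molecule counts as an ideal gas at 1 atm and 298.15 K.

In electronic energy the barrier is 14.1 kcal/mol for the trifluoromethyl member and 13.0 kcal/mol for the chloro member; the gap is 1.1 kcal/mol, and the lower barrier is the chloro member's.

In free energy, the trifluoromethyl member has a barrier of 12.7 kcal/mol and the chloro member one of 11.3 kcal/mol: the two lie 1.4 kcal/mol apart, and the chloro member has the lower barrier.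

The barriers move by -1.4 kcal/mol for the trifluoromethyl member and by -1.7 kcal/mol for the chloro member between electronic energy and free energy; taken as the chloro member's barrier less the trifluoromethyl member's, the gap is -1.1 kcal/mol in electronic energy and -1.4 kcal/mol in free energy, a move of 0.3 kcal/mol.

For the 329 pairs counted in this class, which 247 reactions make up, 1.9 kcal/mol is the median size of a barrier's move and 0.2 kcal/mol that of a gap's; eight of ten gaps move by 0.4 kcal/mol or less; taken over the 129 pairs whose gap is called in electronic energy: the same order in free energy in 103, the other order in none, too close to call in 26; this pair is among those counted.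

Where a further pair of the class comes in, the gap in electronic energy stands for the gap in free energy, give or take 0.4 kcal/mol in eight cases of ten; a barrier by itself moves by 1.9 kcal/mol in the median, at least twice as far as a gap (0.2 kcal/mol); the 0.4 kcal/mol comes from the spread of the gaps' moves and says nothing of the error of the harmonic treatment.

Here the gap moves by 0.3 kcal/mol, which is within the allowance of 0.4 kcal/mol; the chloro member has the lower barrier in electronic energy and in free energy alike: the order holds.

How often such an estimate holds was counted on some computed cases of the class; for further cases it may hold less often.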